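`C[Si](C)(C)[C@@H:6]1[C:8](=O)[CH:7]=[C:4]1c1ncco1>>C[Si](C)(C)/[CH:6]=[C:4](/c1ncco1)[CH:7]=[C:8]=O`

`COC[C:4]1=[CH:7][C:8](=O)[C@H:6]1[Si](C)(C)C>>COC/[C:4]([CH:7]=[C:8]=O)=[CH:6]/[Si](C)(C)C`

Each of the two reactions drawn here, read from left to right, is an electrocyclic ring opening of a cyclobutenone to a vinylketene.

Same in both: the reactant is a cyclobutenone, a four-membered all-carbon ring with a ketone and a ring double bond. By label, C8 is the carbonyl carbon, C7 carries one hydrogen and is double-bonded to C4, and C6 is the saturated ring carbon, bonded to both C4 and C8 and carrying a hydrogen and a trimethylsilyl group. In the oxazol-2-yl member and the methoxymethyl member alike, one bond breaks, C8-C6, and the ring opens. No bond forms between atoms that were apart. C7-C4 drops to a single bond, C8-C7 rises to a double bond, and C4-C6 rises to a double bond.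

The one change is the group on C4. The oxazol-2-yl group is a five-membered ring holding oxygen and nitrogen, joined through the carbon between those two. The methoxymethyl group is a methylene carbon bearing a methoxy group, joined through that methylene carbon. C4 is no end of C8-C6; it is bonded to C6, which is an end, and to C7. The products are open-chain vinylketenes: C7 and C8 with the carbonyl oxygen make the ketene end, C4 and C6 make the alkene that carries the trimethylsilyl group, and the changed group stays on C4.

Each structure is optimised at B3LYP-D3(BJ)/def2-SVP, and the harmonic frequencies are computed on it at the same level; a barrier means, for both members, the height above the reactant at its lowest located minimum; at 1.0 kcal/mol or less a gap counts as too close to call; the barriers are given at B3LYP-D3(BJ)/def2-SVP, in the gas phase, all of them; the zero-point-corrected energy is the electronic energy plus the zero-point energy of the harmonic vibrations.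

The oxazol-2-yl member comes to a barrier of 23.2 kcal/mol in electronic energy, the methoxymethyl member to one of 21.7 kcal/mol: the two lie 1.5 kcal/mol apart, and the methoxymethyl member has the lower barrier.

The barriers in the zero-point-corrected energy are 21.7 kcal/mol for the oxazol-2-yl member and 19.9 kcal/mol for the methoxymethyl member; the gap is 1.8 kcal/mol, and the lower barrier is the methoxymethyl member's.

With the change of the kind of energy the oxazol-2-yl member's barrier moves by -1.5 kcal/mol and the methoxymethyl member's by -1.8 kcal/mol; with its sign, as the methoxymethyl member's barrier less the oxazol-2-yl member's, the gap reads -1.5 kcal/mol and then -1.8 kcal/mol: a move of 0.3 kcal/mol.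

Across 350 counted pairs of 307 reactions in this class, the same change of the kind of energy moves a barrier by 1.7 kcal/mol in the median and a pair's gap by 0.1 kcal/mol, sizes without sign; eight of ten gaps move by 0.2 kcal/mol or less; counted over the 237 pairs whose gap is called in electronic energy: the same order in the zero-point-corrected energy in 230, the other order in none, too close to call in 7; the count takes in this pair too.

Turning to a further pair of the class, the gap in electronic energy stands for the gap in the zero-point-corrected energy, give or take 0.2 kcal/mol in eight cases of ten; a barrier by itself moves by 1.7 kcal/mol in the median, at least twice as far as a gap (0.1 kcal/mol); none of these numbers says how accurate the harmonic treatment is.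

This pair's gap moves by 0.3 kcal/mol, beyond the allowance of 0.2 kcal/mol; the order of the two holds, with the methoxymethyl member the lower in electronic energy as in the zero-point-corrected energy.

How often such an estimate holds was counted on some computed cases of the class; for further cases it may hold less often.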